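`C/[CH:6]=[CH:8]/[CH-:2][N+:7]#[C:3]c1ccc([N+](=O)[O-])cc1>>C[C@@H:6]1[CH:8]=[CH:2][N:7]=[C:3]1c1ccc([N+](=O)[O-])cc1`

`C/[CH:6]=[CH:8]/[CH-:2][N+:7]#[C:3]c1ccccc1>>C[C@@H:6]1[CH:8]=[CH:2][N:7]=[C:3]1c1ccccc1`

As drawn, from left to right, either reaction is a 1,5-electrocyclisation of a C-vinyl nitrile ylide.

The 4-nitrophenyl member and the phenyl member share one reacting chain of five atoms. In each reactant, C6 bears a methyl group and is double-bonded to C8. C8 is bonded to C2, which carries a hydrogen and the formal negative charge. C2 is bonded to N7, which carries the formal positive charge, and N7 is triple-bonded to C3. The molecule as a whole is neutral.

In both reactions one bond forms, C3-C6, and it closes the ring. No bond breaks as drawn. C2-C8 rises to a double bond, and C8-C6 drops to a single bond. The link between C3 and N7 is drawn triple in the reactant and double in the product.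

The one group that is changed is the aryl group on C3, an atom that gains a bond. The 4-nitrophenyl member has a nitro group on the benzene ring carbon opposite the point of attachment to C3, and the phenyl member has a hydrogen at that position.

Each product is an uncharged five-membered ring of C2, C8, C6, C3 and N7, with the methyl group and a hydrogen on C6 and the aryl group on C3.

Which barrier is the lower is said only for gaps over 1.0 kcal/mol; each structure is the one optimised in the gas phase, with the solvent model added by a single-point calculation; all barriers here are electronic energies from one level, B3LYP-D3(BJ)/def2-SVP; for either member a barrier is the height above the reactant at its lowest located minimum.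

In the gas phase the calculation gives 12.5 kcal/mol for the 4-nitrophenyl member and 12.0 kcal/mol for the phenyl member: the two lie 0.5 kcal/mol apart, too close to call.

In a conductor-like polarizable continuum model of acetonitrile, the 4-nitrophenyl member has a barrier of 12.9 kcal/mol and the phenyl member one of 11.8 kcal/mol; the phenyl member's is the lower by 1.1 kcal/mol.

The 4-nitrophenyl member's barrier moves by +0.4 kcal/mol from the gas phase to the conductor-like model of acetonitrile, the phenyl member's by -0.2 kcal/mol: the gap (the phenyl member's barrier less the 4-nitrophenyl member's) goes from -0.5 kcal/mol to -1.1 kcal/mol and so moves by 0.6 kcal/mol.

Across 117 counted pairs of 104 reactions in this class, 0.3 kcal/mol is the median size of a barrier's move and 0.3 kcal/mol that of a gap's; eight of ten gaps move by 0.5 kcal/mol or less; of the 58 pairs whose gap is called in the gas phase, the order in the conductor-like model of acetonitrile is the same in 49, the reverse in none and too close to call in 9; this pair is among those counted.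

As for a further pair of this class, the gap in the conductor-like model of acetonitrile is usually found within 0.5 kcal/mol of the gap in the gas phase; the barriers themselves move no further in this class: 0.3 kcal/mol in the median against 0.3 kcal/mol; these numbers leave aside how near the continuum model comes to the truth.

For this pair the gap's move is 0.6 kcal/mol: beyond the 0.5 kcal/mol that covers eight cases of ten; too close to call in the gas phase, the pair's order is called in the conductor-like model of acetonitrile: the phenyl member has the lower barrier.

How often such an estimate holds was counted on some computed cases of the class; for further cases it may hold less often.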